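`C[Si](C)(C)/[CH:5]=[CH:3]/[CH2:6][B:8](Cl)Cl>>C[Si](C)(C)[C@H:5]([CH:3]=[CH2:6])[B:8](Cl)Cl`

`COc1ccc(/[CH:5]=[CH:3]/[CH2:6][B:8](Cl)Cl)cc1>>COc1ccc([C@@H:5]([CH:3]=[CH2:6])[B:8](Cl)Cl)cc1`

The two reactions shown share their class: either one, taken from left to right as drawn, is a 1,3-borotropic shift of an allylboron compound.

Both reactions are built on the same core: a three-carbon chain, C5, C3 and C6, and a boron atom, B8, that carries two chlorines on each side. What changes on this core is also the same in both. On the left-hand side of the trimethylsilyl member and of the 4-methoxyphenyl member stands a compound with boron on the methylene carbon C6 and a carbon-carbon double bond between C3 and C5. On the right-hand side stands an isomer with boron on C5, which now also carries a vinyl end made of C3 and C6. The right-hand side has the new bond B8-C5, and B8-C6 is lost. C6-C3 rises to a double bond, and C3-C5 drops to a single bond.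

The one group changed is the group on C5. In the trimethylsilyl member it is trimethylsilyl, attached through silicon. In the 4-methoxyphenyl member it is 4-methoxyphenyl, attached through a ring carbon, with the methoxy group further off at the opposite ring position. On the left-hand side this group stands directly on C5, an atom whose bonds change, and on the right-hand side it shares C5 with B8.

Two reaction energies within 1.0 kcal/mol of each other are too close to call; otherwise the more negative one is named as the lower; only the kind of energy changes; level and medium stay B3LYP-D3(BJ)/def2-SVP and the gas phase; for both members the reaction energy is taken between the reactant and the product, each at its lowest located minimum, right-hand side less left-hand side; the same structures, optimised at B3LYP-D3(BJ)/def2-SVP, are used for both kinds of energy, and the harmonic frequencies come from that level; in the zero-point-corrected energy each molecule's electronic energy is raised by the zero-point energy of its harmonic vibrations.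

In electronic energy, -5.6 kcal/mol is computed as the reaction energy of the trimethylsilyl member, 6.3 kcal/mol as that of the 4-methoxyphenyl member; the difference comes to 11.9 kcal/mol, and the lower value belongs to the trimethylsilyl member.

In the zero-point-corrected energy the reaction energy of the trimethylsilyl member is -5.4 kcal/mol and that of the 4-methoxyphenyl member 6.0 kcal/mol; the difference comes to 11.4 kcal/mol, and the lower value belongs to the trimethylsilyl member.

Subtracting the trimethylsilyl member's reaction energy from the 4-methoxyphenyl member's gives the energy of a formal exchange: the 4-methoxyphenyl member's reaction forwards, the trimethylsilyl member's backwards.

The shifts from electronic energy to the zero-point-corrected energy are +0.2 kcal/mol (the trimethylsilyl member) and -0.3 kcal/mol (the 4-methoxyphenyl member): the difference goes from +11.9 kcal/mol to +11.4 kcal/mol, a change of 0.5 kcal/mol.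

From 89 reactions of this class 88 pairs were formed and counted: 0.4 kcal/mol is the median size of a difference's change, 0.2 kcal/mol that of a reaction energy's shift; in eight pairs out of ten the change is 0.6 kcal/mol or less; ranking is possible in electronic energy for 69 pairs: in the zero-point-corrected energy the ranking comes out the same in 69, opposite in none, too close to call in none; that count includes this pair.

Given a further pair from this class, the difference in the zero-point-corrected energy can be put equal to the one in electronic energy, a rule that is off by 0.6 kcal/mol or less eight times out of ten; the ranking is kept in 69 of 69 ranked pairs; here the difference is no steadier than a single reaction energy, whose median shift is 0.2 kcal/mol against 0.4 kcal/mol; agreement between the two settings is counted; the accuracy of the harmonic treatment is a separate matter.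

This pair's own difference changes by 0.5 kcal/mol between the two settings, within the rule's 0.6 kcal/mol; the ranking is the same both times: the trimethylsilyl member lies lower in electronic energy and in the zero-point-corrected energy.

How often such an estimate holds was counted on some computed cases of the class; for further cases it may hold less often.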